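The bonds to be made and broken are read from the labels of `Nc1c[c:5]([Cl:1])nc([S@+]([O-])Cc2ccc3ccccc3c2)n1.C1CCC[NH:7]1>>Nc1c[c:5]([NH+:7]2CCCC2)nc([S@+]([O-])Cc2ccc3ccccc3c2)n1.[Cl-:1]`: C5-N7 forms and C5-Cl1 breaks. In kind, the step is an attack of a neutral amine on a chlorine-bearing heteroaryl carbon. The substrate carries its chlorine on a six-membered ring with two ring nitrogens, and that ring also bears an amino group and a sulfoxide group, whose sulfur holds a naphthylmethyl group. The pyrrolidine is a five-membered ring with one nitrogen. In the product N7 is bonded to C5, keeps its hydrogen and bears a positive formal charge, and Cl1 stands apart as chloride.

How high is the saddle point between these two sides? Does that height stay the same when the kind of energy changes, and when the zero of the count moves?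

An answer needs an energy, and here gas-phase electronic energy is meant, counted from the separated molecules, where nothing else is named. The source of the geometries and energies is the neural network potential OrbMol v2. On that footing the saddle point has a barrier that comes to 11.3 kcal/mol in electronic energy above the separated molecules. One initial conformer underlies the barrier.

The next kind of energy on hand is free energy, with low modes treated after Grimme. In that treatment the entropy of each vibration lies between that of a harmonic oscillator and that of a free rotor, the softer vibrations lying closer to the rotor, while zero-point energy and enthalpy stay harmonic. For this saddle point the calculation arrives at a barrier that comes to 26.5 kcal/mol in free energy (Grimme's treatment of low modes, at 298 K and 1 atm) above the separate molecules. The barrier from the isolated molecules rises by 15.2 kcal/mol when free energy is used instead of electronic energy.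

Where, then, does the count of the barrier begin? Two partners offer two zeros: the molecules apart, or the minimum that they form with each other. With the second zero, the saddle point shows a barrier that comes to 18.4 kcal/mol in electronic energy above the two partners' complex. The electronic barrier is 7.1 kcal/mol higher from the partners' complex than from the separate molecules. The second zero also carries a barrier that comes to 20.0 kcal/mol in free energy above the partners' complex.

The step has a reaction energy of -19.9 kcal/mol in electronic energy from one end of the path to the other, the products staying together as an ion pair (a count that starts at the reactant complex). The potential was fitted to ωB97M-V in def2-TZVPD. One shift fitted to DFT on similar steps lowered the energy of the saddle point by three tenths of a kcal/mol.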